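Look at `[H]/N=[C:9](\[C:2](N)=[CH:6]\C)[CH3:7]` and ask what a forecaster, given only the drawn structures, would think first. The forecaster reasoned that this is one molecule coming apart into three in a single cyclic event. You can check the ring yourself by walking round the reacting atoms: H7, C7, C9, C2, C6, H6, six in all. C2-C9 breaks. C7-H7 breaks, and C6-H6 breaks. H6-H7 forms, and that new bond closes the circle. What is left over? The products are `C=C=N`, `CC#CN` and `[H][H]`.

How high would the climb be? The forecaster argued that two bonds from carbon to hydrogen have to be given up, and it reasoned that one of them sits on an alkene carbon, C6. The forecaster reasoned that the new H6-H7 bond and the two new pi bonds would not yet repay that cost at the top of the path. It thought the amino group on C2, the methyl group on C6 and the imine nitrogen next to C9 should trim the barrier somewhat. On the look of the saddle point, the forecaster expected a product-like geometry, since it judged the fragmentation to be costly in energy overall. Both bonds to hydrogen should then be stretched there. The forecaster thought the methyl hydrogen H7 would be loosened more easily, so it expected C7-H7 to be stretched a little further than C6-H6.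

Now to the calculation, geometry before energy. Where do these bonds start? The calculation gives C7-H7 measuring 1.10 Å at the reactant end of the path and C6-H6 measuring 1.09 Å, along with C2-C9 measuring 1.50 Å. At the saddle point the calculation gives H6-H7 at 0.91 Å and C7-H7 at 1.57 Å and C2-C9 at 2.61 Å and C6-H6 at 1.54 Å at the transition state. For the hydrogen molecule once it is free, the calculation gives H6-H7 measuring 0.76 Å at the product end of the path.

How far has each bond gone? A word on the bookkeeping: the bond orders are of Wiberg's kind, in the IAO basis and the charges are IAO charges. By that count, C7-H7 has made 67% of its change in bond order at the transition state, and C6-H6 has made 68% of its change in bond order. For the carbon-carbon bond, C2-C9 has made 82% of its change in bond order, while H6-H7 has made 57% of its change in bond order. Over the whole set, the four forming and breaking bonds have made 68% of their change in bond order on average. The two bonds to hydrogen can be set side by side: C6-H6 and C7-H7 are about equally far along at the transition state, and along the path C6-H6 and C7-H7 change together. As for the course of the whole event, along the path the bonds change in one stage, and the calculation gives a synchronicity of 0.93 at the transition state.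

What actually moves as the system crosses the top? The calculation finds a single imaginary frequency of 965i cm-1. Within that mode, C7-H7 makes up 38% of the stretching of the four forming and breaking bonds in the imaginary mode and C6-H6 makes up 36% of the stretching of the four forming and breaking bonds in the imaginary mode. For the carbon-carbon bond, C2-C9 makes up 4% of the stretching of the four forming and breaking bonds in the imaginary mode.

Now the energies, and you need the convention for them: what follows is electronic energy at B3LYP-D3(BJ)/def2-SVP in the gas phase wherever nothing else is named, with each barrier counted from the minimum at the reactant end of the path. The calculation gives a 123.8 kcal/mol barrier in electronic energy above the minimum at the reactant end of the path at B3LYP-D3(BJ)/def2-SVP in the gas phase. For the step from end to end it gives a reaction energy of 83.1 kcal/mol in electronic energy between the minima at the two ends of the path at B3LYP-D3(BJ)/def2-SVP in the gas phase.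

That leaves the guesses, one at a time. On the height of the climb: the blind forecast of 80.0 kcal/mol for the barrier in electronic energy above the minimum at the reactant end of the path at B3LYP-D3(BJ)/def2-SVP in the gas phase came out 43.8 kcal/mol too low. On the place of the saddle point along the path: the blind forecast that the transition state would be late holds: the transition state is late. On the methyl hydrogen: the blind forecast of 1.62 Å for C7-H7 at the transition state came out 0.05 Å too long, which counts as a hit. On the alkene hydrogen: the forecast of 1.50 Å for C6-H6 came out 0.04 Å too short, which counts as a hit. This step's barrier is better taken from ωB97M-V/def2-TZVP, which on the same geometries gives 132.7 kcal/mol.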